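`C[n:8]1[n:6][c:9](C2CC2)[o:7][c:3]1=O`

A methyl group on N8 and a cyclopropyl group on C9 are the two substituents on the ring in the reaction `C[n:8]1[n:6][c:9](C2CC2)[o:7][c:3]1=O>>C[N-:8][N+:6]#[C:9]C1CC1.O=[C:3]=[O:7]`. As drawn, from left to right, this step is a loss of carbon dioxide from a 1,3,4-oxadiazol-2(3H)-one to a nitrile imine. The reactant is a five-membered ring with the atoms in the sequence N8, N6, C9, O7, C3, closed by the bond between C3 and N8. Two of its ring atoms are nitrogen, one is oxygen and two are carbon. C3 carries an exocyclic carbonyl oxygen and lies between O7 and N8, so this carbon is bonded to three heteroatoms. C9 lies between N6 and O7 and bears the cyclopropyl group, whose three-membered ring is drawn unchanged on both sides of the arrow. N8 lies between N6 and C3 and bears the methyl group. N6 and O7 carry no substituent, and the reactant has no formal charges. Each substituent therefore stands directly on an atom that loses a ring bond. Two ring bonds break in this step: C9-O7 and N8-C3. These two bonds share no atom, so their breaking cuts the ring into two fragments. O7 and C3, with the carbonyl oxygen, make up one fragment; N8, N6 and C9, with their substituents, make up the other. No bond forms between atoms that are unbonded in the reactant, and one molecule on the left gives two on the right. In carbon dioxide, C3 stands between two oxygen atoms, and C3-O7 rises to a double bond. In the nitrile imine, C9-N6 rises to a triple bond. N6 now bears a formal positive charge, and N8 a formal negative charge. N6-N8 is drawn as a single bond on both sides. B3LYP-D3(BJ)/def2-SVP for energies, geometries and harmonic frequencies alike, an ideal gas at 298.15 K and 1 atm; in this class one molecule passes through the saddle point, and barriers count from the reactant at its lowest located minimum. From electronic to Gibbs free energy a barrier adds three changes: zero-point energy, thermal enthalpy, and entropy times minus the temperature. 52.3 kcal/mol in electronic energy, 48.1 kcal/mol in free energy: a correction of -4.2 kcal/mol. The entropy term alone comes to -1.7 kcal/mol: a single molecule keeps its translation and nearly all its rotation on the way to the saddle point. 83 reactions of the class are counted: their median correction is -5.0 kcal/mol, and four of five run from -5.7 kcal/mol to -4.2 kcal/mol; here it lies at the upper end of that range. A margin of 0.8 kcal/mol around the electronic barrier less 5.0 kcal/mol took in at least four in five of these reactions: keep it for a further reaction. Here: 47.3 kcal/mol with the median correction, 48.1 kcal/mol by the calculation: 0.8 kcal/mol apart, inside the margin.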